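In `CC(C)(C)OC(=O)[CH:1]=[N+:7]=[N-:8].CS[CH:3]=[CH2:6]>>CS[C@@H:3]1[N:8]=[N:7][C@H:1](C(=O)OC(C)(C)C)[CH2:6]1`, a tert-butyl ester group sits on C1, the carbon of the diazo compound, and a methylthio group sits on C3, one of the two alkene carbons. As drawn, from left to right, this step is a 1,3-dipolar cycloaddition of a diazo compound to an alkene. The diazo compound, tert-butyl diazoacetate, contains the chain of C1, N7 and N8, drawn with double bonds C1-N7 and N7-N8, a formal positive charge on N7 and a formal negative charge on N8. The alkene, methyl vinyl sulfide, has its double bond between C3 and C6, and C6 is an unsubstituted methylene end. Each of C1 and C3 bears one hydrogen. Two bonds form: C1-C6 joins the carbon of the diazo unit to the methylene end, and N8-C3 joins the terminal nitrogen to the sulfur-bearing carbon. C1-N7 drops to a single bond, and C6-C3 drops to a single bond. The product is one five-membered ring, made up of C1, N7, N8, C3 and C6, and it carries no formal charge. C1 and C3 are stereocentres in the product, each drawn with a defined configuration. Every atom of both reactants appears in the product, and no by-product is drawn. Geometries, harmonic frequencies and energies are all computed at B3LYP-D3(BJ)/def2-SVP in the gas phase; throughout this class two molecules become one; for both reaction energies the reactant side's energy is taken off the product side's: a difference between the separate, relaxed molecules of the two sides; 298.15 K, every species an ideal gas at 1 atm. A correction of +18.6 kcal/mol leads from this step's reaction energy of -28.8 kcal/mol in electronic energy to -10.2 kcal/mol in free energy. The entropy term alone comes to +15.1 kcal/mol: the product is one molecule where two moved and turned freely, and that motion is now vibration; the rest of the correction, +3.5 kcal/mol, is zero-point energy and thermal enthalpy. Taking every class together, over 22,021 computed steps in which two molecules become one, none larger than 28 non-hydrogen atoms, the corrections centre on a median of +18.1 kcal/mol, with four in five between +16.1 kcal/mol and +19.7 kcal/mol; so a step of no known class is estimated by its electronic reaction energy plus 18.1 kcal/mol, with 2.0 kcal/mol as the margin. The margin is too narrow for some kinds of joining, though, whose correction is only about 15 kcal/mol. The 719 steps counted for this class have their median correction at +18.4 kcal/mol, and four in five of the corrections lie between +17.2 kcal/mol and +19.5 kcal/mol; this step's own correction lies inside that range. To estimate the reaction energy in free energy of a further step of this class, add 18.4 kcal/mol to its electronic reaction energy and allow 1.2 kcal/mol, that range's farthest reach from its median; the margins told here describe the correction's spread, not the reaction energy's accuracy. On this step, by the count of molecules alone, -28.8 kcal/mol plus 18.1 kcal/mol gives -10.7 kcal/mol, 0.5 kcal/mol from the computed -10.2 kcal/mol: inside the count's margin of 2.0 kcal/mol. The class's rule on this step: -28.8 kcal/mol plus 18.4 kcal/mol gives -10.4 kcal/mol, 0.2 kcal/mol from the computed -10.2 kcal/mol, inside the class's margin of 1.2 kcal/mol; here the class's rule comes nearer.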